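`COC(=O)C[Se:4]C.C[C:7](=[O:1])[O:2][OH:3]`

Se4 in `COC(=O)C[Se:4]C` carries a methyl group and a methylene carbon, and that methylene is attached to the carbonyl carbon of a methyl ester. The other molecule on the left, the peracid `C[C:7](=[O:1])[O:2][OH:3]`, has a methyl group on C7, a double bond from C7 to O1 and a single bond from C7 to O2; O2 is joined to O3, and O3 bears H3. The step as drawn: `COC(=O)C[Se:4]C.C[C:7](=[O:1])[O:2][OH:3]>>COC(=O)C[Se@@:4](C)=[O:3].C[C:7]([OH:1])=[O:2]`. The step drawn here, read from left to right, is an oxidation of a selenide to the selenoxide by a peracid. On the right stand the selenoxide `COC(=O)C[Se@@:4](C)=[O:3]` and the carboxylic acid `C[C:7](=[O:2])[OH:1]`. In the selenoxide, Se4 is bonded to the methyl carbon, the methylene carbon and, by a double bond as drawn, O3. In the acid, C7 bears the methyl group, O2 by a double bond, and O1 with the former H3 on it. Two bonds are new on the product side: Se4-O3 forms and H3-O1 forms. Two are gone: O3-O2 breaks and O3-H3 breaks. O3 passes from O2 to Se4, and H3 passes from O3 to O1. C7-O1 drops to a single bond, and O2-C7 rises to a double bond. The geometries come from B3LYP-D3(BJ)/def2-SVP and stay the same at both levels; all energies are electronic energies in the gas phase; by reaction energy is meant the difference between the separate, relaxed molecules of the two sides. From B3LYP/def2-SVP to B3LYP-D3(BJ)/def2-SVP this step's reaction energy goes from -23.1 kcal/mol to -24.5 kcal/mol: the reaction energy shifts by -1.4 kcal/mol. Over 36 counted steps of this class, the median shift is -1.0 kcal/mol, with eight of ten between -1.5 kcal/mol and -0.8 kcal/mol; this step is among those counted and lies inside that span. Given a further step of the class, its reaction energy at B3LYP/def2-SVP less 1.0 kcal/mol stands for the one at B3LYP-D3(BJ)/def2-SVP; 0.5 kcal/mol is the margin, as far as that span reaches from the median; the margin tells how well the one level can stand in for the other in this class, not how accurate either is. This step by the rule: -23.1 kcal/mol less 1.0 kcal/mol comes to -24.1 kcal/mol; at B3LYP-D3(BJ)/def2-SVP the calculation gives -24.5 kcal/mol; the difference, 0.4 kcal/mol, is inside the margin.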